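`CC(=O)O/[CH:1]=[CH:7]/[CH:9]=[CH:8]/C.N#C[C:2]#[CH:5]>>CC(=O)O[C@H:1]1[CH:7]=[CH:9][C@@H:8](C)[CH:5]=[C:2]1C#N`

`CO/[CH:1]=[CH:7]/[CH:9]=[CH:8]/C.N#C[C:2]#[CH:5]>>CO[C@@H:1]1[CH:7]=[CH:9][C@H:8](C)[CH:5]=[C:2]1C#N`

One class holds both reactions shown: taken from left to right as drawn, either one is a Diels-Alder reaction with an alkyne as the dienophile.

Notes to self: both reactions use the same alkyne, with hydrogen on C5 and the cyano group on C2, and the same diene chain, C1, C7, C9, C8, with a methyl group on C8. The left-hand side of each is therefore two separate molecules, the chain and the alkyne. The right-hand side of each is one molecule with a ring of six atoms: C1, C7, C9, C8, C5, C2. Two bonds form, the same two in both members: C8-C5 and C1-C2. C7-C1 and C8-C9 drop to a single bond, and C9-C7 rises to a double bond. C5-C2 is triple on the left-hand side and double on the right-hand side. No bond between two atoms is gone entirely. The one change between the members is the group on C1: the acetoxy member has an acetoxy group there, the methoxy member a methoxy group, each bonded through oxygen. On the left-hand side this group sits on C1, the chain end and one of the atoms whose bonds change. On the right-hand side it is on that same atom, now a ring carbon next to C2, which bears the cyano group.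

Lower means more negative or less positive, and a lower member is named only where the two differ by more than 1.0 kcal/mol; both reaction energies are defined alike: the difference between the separate, relaxed molecules of the two sides, with the left-hand side subtracted; the four reaction energies are electronic energies, computed at B3LYP-D3(BJ)/def2-SVP; in the solvent model no structure is relaxed again: reactants and products stand as optimised in the gas phase.

Taken in the gas phase, the reaction energy is -62.8 kcal/mol in the acetoxy member's case and -59.2 kcal/mol in the methoxy member's; the acetoxy member's reaction energy is the lower of the two, by 3.6 kcal/mol.

In a conductor-like polarizable continuum model of toluene, -62.7 kcal/mol is computed as the reaction energy of the acetoxy member, -59.2 kcal/mol as that of the methoxy member; the difference comes to 3.5 kcal/mol, and the lower value belongs to the acetoxy member.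

On paper, the methoxy member's reaction forwards and the acetoxy member's backwards add up to an exchange, whose energy is the methoxy member's reaction energy less the acetoxy member's.

As the medium changes, the acetoxy member's reaction energy shifts by +0.1 kcal/mol, the methoxy member's by 0.0 kcal/mol; that takes the difference from +3.6 kcal/mol to +3.5 kcal/mol: a change of 0.1 kcal/mol.

In this class, where 67 pairs of 89 reactions are counted, the median shift of a reaction energy is 0.6 kcal/mol in size, the median change of a difference 0.2 kcal/mol; eight in ten differences change by 0.5 kcal/mol or less; 53 pairs can be ranked in the gas phase, and in the conductor-like model of toluene the ranking is unchanged in 48, reversed in none and lost, as too close, in 5; this pair was itself counted.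

If the pair is a new one of this class, take the difference in the conductor-like model of toluene to be its value in the gas phase: within 0.5 kcal/mol of that value eight times out of ten; the lower member stays the lower in 48 of 53 pairs that can be ranked; the 0.2 kcal/mol of a difference compares with 0.6 kcal/mol for a reaction energy on its own: at least double; whether the continuum model is right in itself, these counts do not say.

The rule, applied to this pair, misses by 0.1 kcal/mol, within the 0.5 kcal/mol allowed; the ranking is the same both times: the acetoxy member lies lower in the gas phase and in the conductor-like model of toluene.

How often such an estimate holds was counted on some computed cases of the class; for further cases it may hold less often.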